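Which bonds change in the step `C[c:8]1[n:7][n:4][cH:6][n:2][n:1]1.C/[CH:3]=[CH:5]/[N+](=O)[O-]>>C[C@@:8]12[N:7]=[N:4][C@@H:6]([N:2]=[N:1]1)[C@@H:3](C)[C@@H:5]2[N+](=O)[O-]`, and how high is its barrier?

In `C[c:8]1[n:7][n:4][cH:6][n:2][n:1]1` the six-membered ring holds two carbons and four nitrogens. C8 carries the methyl group and C6 carries a hydrogen. These two carbons stand opposite each other in the ring, and each has two nitrogen neighbours: N1 and N7 on C8, N2 and N4 on C6. The two remaining ring links are the nitrogen-nitrogen bonds N1-N2 and N7-N4. In `C/[CH:3]=[CH:5]/[N+](=O)[O-]` the double bond joins C3 and C5. C3 carries a methyl group and a hydrogen, C5 carries the nitro group and a hydrogen, and the methyl and nitro groups stand trans across the double bond as drawn.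

The product shows which ends meet. C8-C5 forms and C6-C3 forms, so the ring carbon with the methyl group joins the alkene carbon with the nitro group, and the ring carbon with the hydrogen joins the alkene carbon with the methyl group. C5-C3 drops to a single bond. In the former ring, N1-N2 and N7-N4 rise to double bonds, and the four carbon-nitrogen bonds drop to single bonds. C8 and C6 now each have four neighbours and are linked by three bridges of two atoms each: N1 and N2, N7 and N4, C5 and C3. Any two of these bridges close a six-membered ring through C8 and C6. Nothing leaves in this step, and every atom of both reactants stands in the product. The nitro group keeps its drawn formal charges. What remains is the height of the barrier.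

Energies are electronic, at B3LYP-D3(BJ)/def2-SVP; the barrier is counted from the complex of the two partners; each number in a solvent rests on single points at the gas-phase geometries and is set against the gas phase; 0.5 kcal/mol or less counts as about the same. The calculation finds a barrier of 20.4 kcal/mol in the gas phase. The conductor-like model lowers the barrier by 0.5 kcal/mol in acetonitrile and lowers it by 0.2 kcal/mol in toluene: both count as about the same as in the gas phase. SMD raises the barrier by 0.9 kcal/mol in acetonitrile and raises it by 1.8 kcal/mol in toluene. The two continuum models part most for toluene: SMD gives a barrier 2.0 kcal/mol higher than the conductor-like model. By charge is meant the IAO charge. The labelled atoms are the ring atoms C8, N7, N4, C6, N2 and N1 and the alkene carbons C3 and C5: C8-C5 and C6-C3 form, C5-C3 drops to a single bond, C8-N1, C8-N7, N2-C6 and N4-C6 drop to single bonds, and N1-N2 and N7-N4 rise to double bonds. The labelled atoms bear about as much charge, whatever its sign, at the transition state as at the reactant end of the path. Take 100 steps computed alike whose labelled atoms bear about as much charge, signs aside, at the transition state: acetonitrile in the conductor-like model lowers the barrier in 51 of them, leaves it about the same in 33 and raises it in 16; this step is among the 33 with about the same barrier; in SMD acetonitrile raises this step's barrier.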